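The bonds we have to make and break stand in `F[Si:8](F)(F)[CH2:5]/[CH:9]=[CH:7]/c1cccnc1>>F[Si:8](F)(F)[C@@H:7](c1cccnc1)[CH:9]=[CH2:5]`: Si8-C7 forms and Si8-C5 breaks. The step drawn here, read from left to right, is a 1,3-silyl shift of an allylsilane.

Let us read the board slowly. On the left the silicon carries three fluorines and sits on the methylene carbon C5. C5 is joined to C9, and C9 is double-bonded to C7, which carries the pyridine ring. On the right the silicon stands on C7, beside the ring, and C9 and C5 make up the terminal alkene. So C5-C9 rises to a double bond, C9-C7 drops to a single bond, and the silicon ends up at the other end of the three-carbon chain.

We want two things from this step. How high is its saddle point? And how far does that number differ from one level of theory to the next? The saddle point and the minima on both sides are optimised at B3LYP-D3(BJ)/def2-SVP, and each other level is a single point on those structures. To keep our energies straight, the level here is B3LYP-D3(BJ)/def2-SVP in the gas phase and the kind of energy electronic energy, save where another is named; a barrier is measured from the reactant at its lowest located minimum. The climb from reactant to saddle point comes out in the calculation as a 47.6 kcal/mol barrier at B3LYP-D3(BJ)/def2-SVP in the gas phase, in electronic energy, above the reactant at its lowest located minimum. The first single point gives a 47.0 kcal/mol barrier at M06-2X/6-311+G(d,p)//B3LYP-D3(BJ)/def2-SVP in the gas phase, in electronic energy, above the reactant at its lowest located minimum. The second brings a 48.0 kcal/mol barrier at ωB97M-V/def2-TZVP//B3LYP-D3(BJ)/def2-SVP in the gas phase, in electronic energy, above the reactant at its lowest located minimum.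

Now we look at the other end of the path, the product against the reactant. On the board we write a 6.0 kcal/mol reaction energy at B3LYP-D3(BJ)/def2-SVP in the gas phase, in electronic energy, between the reactant and the product, each at its lowest located minimum. Beneath it goes a 5.3 kcal/mol reaction energy at M06-2X/6-311+G(d,p)//B3LYP-D3(BJ)/def2-SVP in the gas phase, in electronic energy, between the reactant and the product, each at its lowest located minimum. Under that we add a 5.5 kcal/mol reaction energy at ωB97M-V/def2-TZVP//B3LYP-D3(BJ)/def2-SVP in the gas phase, in electronic energy, between the reactant and the product, each at its lowest located minimum.

Back to the barrier, then, taking each single point in the same order. For the first, in electronic energy in the gas phase, the change from B3LYP-D3(BJ)/def2-SVP to M06-2X/6-311+G(d,p)//B3LYP-D3(BJ)/def2-SVP moves the barrier, counted from the reactant at its lowest located minimum, by 0.6 kcal/mol, which counts as about the same. For the second, in electronic energy in the gas phase, the change from B3LYP-D3(BJ)/def2-SVP to ωB97M-V/def2-TZVP//B3LYP-D3(BJ)/def2-SVP moves the barrier, counted from the reactant at its lowest located minimum, by 0.4 kcal/mol, which counts as about the same.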